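Question: how high is the barrier of this step, and what does that number depend on, in its starting point and in its level of theory?

In the sulfide `CC(=O)OCC[S:5]C`, S5 carries a methyl group and a two-carbon chain whose far end bears the oxygen of an ester group. In the bromide `C[CH:2](C)[Br:7]`, C2 carries two methyl groups, one hydrogen and Br7. The whole step is `CC(=O)OCC[S:5]C.C[CH:2](C)[Br:7]>>CC(=O)OCC[S@+:5](C)[CH:2](C)C.[Br-:7]`. Two neutral molecules stand on the left, and a sulfonium cation and a bromide anion stand on the right. One bond forms and one breaks: S5-C2 forms, and C2-Br7 breaks.

As drawn, from left to right, this step is a bimolecular alkylation of a sulfide by an alkyl halide to a sulfonium salt.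

From these structures one would expect sulfur to be soft and polarizable, yet a weaker nucleophile than a comparable amine. The forecaster reasoned that the ester group would pull a little electron density from S5. The two methyl groups on C2 should make the backside attack harder, and the bromide should leave readily. The forecaster expected a barrier above that of a primary bromide. The forecaster argued that the lost carbon-bromine bond and the new sulfur-carbon bond would roughly cancel in strength. It reasoned that the surrounding medium would stabilise the ions, and that the energy change would end close to even, slightly downhill.

For the numbers that now come, the level is ωB97M-V/def2-TZVP//B3LYP-D3(BJ)/ma-def2-SVP (with p functions on hydrogen) in a conductor-like polarizable continuum model of acetonitrile and the energies are given in electronic energy, unless something else is named; a barrier is counted from the separated molecules; the geometries were optimised in that medium too. The calculation finds a 19.3 kcal/mol barrier in electronic energy above the separated molecules at ωB97M-V/def2-TZVP//B3LYP-D3(BJ)/ma-def2-SVP (with p functions on hydrogen) in a conductor-like polarizable continuum model of acetonitrile. The blind forecast of 26.0 kcal/mol for the barrier in electronic energy above the separated molecules at ωB97M-V/def2-TZVP//B3LYP-D3(BJ)/ma-def2-SVP (with p functions on hydrogen) in a conductor-like polarizable continuum model of acetonitrile was 6.7 kcal/mol too high.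

Now the starting point of the count. The same saddle point also has a 22.1 kcal/mol barrier in electronic energy above the complex of the two partners at ωB97M-V/def2-TZVP//B3LYP-D3(BJ)/ma-def2-SVP (with p functions on hydrogen) in a conductor-like polarizable continuum model of acetonitrile. The gap between the two zeros can be read at the geometry's own level as well. Counted from the complex of the two partners the barrier in electronic energy at B3LYP-D3(BJ)/ma-def2-SVP (with p functions on hydrogen) in a conductor-like polarizable continuum model of acetonitrile is 3.6 kcal/mol higher than counted from the separated molecules. The depth of the complex is no sharp number here: in a double-zeta basis close partners borrow each other's basis functions, and that lowers both the complex and the transition state by a few kcal/mol against the separated molecules.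

Next comes the level of theory. How far does the method move the number? Keeping the structures of the saddle point and of the minima on both sides as B3LYP-D3(BJ)/ma-def2-SVP (with p functions on hydrogen) gave them, the barrier in electronic energy above the separated molecules in a conductor-like polarizable continuum model of acetonitrile is 12.1 kcal/mol at B3LYP-D3(BJ)/ma-def2-SVP (with p functions on hydrogen), 13.1 kcal/mol at B3LYP-D3(BJ)/def2-TZVP, 17.1 kcal/mol at PBE0-D3(BJ)/def2-TZVP and 19.3 kcal/mol at ωB97M-V/def2-TZVP.

The last question is where the step leads. The blind forecast of -1.0 kcal/mol for the reaction energy in electronic energy between the separate, relaxed molecules of the two sides at ωB97M-V/def2-TZVP//B3LYP-D3(BJ)/ma-def2-SVP (with p functions on hydrogen) in a conductor-like polarizable continuum model of acetonitrile was 3.1 kcal/mol too high. The step has a -4.1 kcal/mol reaction energy in electronic energy between the separate, relaxed molecules of the two sides at ωB97M-V/def2-TZVP//B3LYP-D3(BJ)/ma-def2-SVP (with p functions on hydrogen) in a conductor-like polarizable continuum model of acetonitrile. Its path has a -8.4 kcal/mol reaction energy in electronic energy between the minima at the two ends of the path at ωB97M-V/def2-TZVP//B3LYP-D3(BJ)/ma-def2-SVP (with p functions on hydrogen) in a conductor-like polarizable continuum model of acetonitrile. The same path has a -8.7 kcal/mol reaction energy in electronic energy between the minima at the two ends of the path at B3LYP-D3(BJ)/ma-def2-SVP (with p functions on hydrogen) in a conductor-like polarizable continuum model of acetonitrile.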